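I start with what is drawn. One molecule is `Br[C:8](=[CH2:9])[CH:5]=[O:1]`. It has an aldehyde group, C5 doubly bonded to O1. C5 is joined to C8. C8 carries the bromine and a double bond to the methylene end C9. So I read a chain of four atoms: O1, C5, C8, C9, with a double bond at each end of it.

The other molecule is `C1[CH:7]=[CH:4]1`. It is a ring of three carbons. C7 and C4 share the double bond, and one methylene carbon bridges them. Neither C7 nor C4 bears anything but hydrogen.

Now the product, `Br[C:8]1=[CH:5][O:1][C@@H:4]2C[C@@H:7]2[CH2:9]1`. I go through the bonds. C9-C7 forms. O1-C4 forms. Those are the two new bonds. C9-C8 drops to a single bond. C5-O1 drops to a single bond. C7-C4 drops to a single bond, and the small ring of three carbons stays closed. C8-C5 rises to a double bond. The bromine remains on C8 throughout. The new ring holds O1, C5, C8, C9, C7 and C4, and it shares the edge between C7 and C4 with the small ring.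

At the saddle point the reacting atoms form a ring of six atoms, and the arrangement is exo.

What is open? Where on the path does the transition state lie? How high is it? One new bond joins two carbons, the other joins oxygen to carbon: do they close together or one after the other? And how do the two new bonds stand at the end of the path?

I need conventions before any number. On energies: barriers are counted from the complex of the two partners; unless something else is named they are given in electronic energy, in the gas phase, at B3LYP-D3(BJ)/def2-SVP. On bonding: bond orders are Wiberg bond orders in the IAO basis.

I walk from the reactant end. The thing to watch is the pair of gaps, one at the methylene end and one at the oxygen end. At the top of the profile I look at both distances side by side: at 35% of the stretch of the path in which the bonds change the electronic energy at B3LYP-D3(BJ)/def2-SVP in the gas phase is 12.9 kcal/mol above the complex of the two partners, with C9-C7 at 2.13 Å (bond order 0.36), O1-C4 at 2.30 Å (0.19).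

That settles the location. Now the height. The path's own level yields a barrier in electronic energy above the complex of the two partners at B3LYP-D3(BJ)/def2-SVP in the gas phase that comes to 12.9 kcal/mol. Single-point energies on the same geometries put beside it a barrier in electronic energy above the complex of the two partners at ωB97M-V/def2-TZVP//B3LYP-D3(BJ)/def2-SVP in the gas phase that comes to 18.1 kcal/mol.

Next the question of sequence. I have two new bonds of different kinds, and I want the verdict over the whole path. As for the sequence, along the path O1-C4 lags behind C9-C7.

What remains is the product end. There I look again at the same two contacts, and at the energy of the closed bicycle. In the computed profile, at 100% of the stretch of the path in which the bonds change the electronic energy at B3LYP-D3(BJ)/def2-SVP in the gas phase is 37.2 kcal/mol below the complex of the two partners, with C9-C7 at 1.55 Å (bond order 0.97), O1-C4 at 1.56 Å (0.88).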